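The question: how do the two ways of adding `CCC(C)=[N+]=[N-]` to `C#Cc1ccncc1` compare at their transition states?

In the diazo compound as drawn, `CC[C:7](C)=[N+:6]=[N-:4]`, C7 carries a methyl group and an ethyl group and is bonded to N6, which is bonded to the terminal N4. N4 bears no substituent. In the alkyne, `c1cc([C:3]#[CH:2])ccn1`, the triple bond joins C3, which carries the pyridine ring, to C2, which carries a hydrogen.

Two orientations are open. On the substituted carbon at nitrogen path, C7-C2 and N4-C3 form, as in `CC[C:7](C)=[N+:6]=[N-:4].c1cc([C:3]#[CH:2])ccn1>>CC[C@:7]1(C)[N:6]=[N:4][C:3](c2ccncc2)=[CH:2]1`. On the substituted carbon at carbon path, C7-C3 and N4-C2 form, as in `CC[C:7](C)=[N+:6]=[N-:4].c1cc([C:3]#[CH:2])ccn1>>CC[C@@:7]1(C)[N:6]=[N:4][CH:2]=[C:3]1c1ccncc1`. Both products hold a five-membered ring made of C7, N6, N4, C2 and C3. In both, C7-N6 drops to a single bond and C2-C3 drops from a triple to a double bond. C7 stands beside the hydrogen-bearing C2 in one product and beside the pyridine-bearing C3 in the other.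

The forecaster reasoned that the pyridine ring would pull electron density out of the triple bond. It reasoned that the main interaction would run from a filled orbital concentrated on C7 into the empty orbital of the alkyne. The forecaster reasoned that the ring would take its share of that empty orbital at C3. The forecaster expected the larger lobe to lie on C2. The forecaster argued that matching the two large lobes would favour forming C7-C2. It argued that placing C7 on C3 would bring the ethyl and methyl groups into contact with the pyridine ring. The forecaster expected that the substituted carbon at nitrogen path would have the lower barrier.

Now the energies. The setting, unless another is named: electronic energy, ωB97M-V/def2-TZVP//B3LYP-D3(BJ)/def2-SVP, the gas phase, with a barrier measured from the separated molecules. The blind forecast that the substituted carbon at nitrogen path would have the lower barrier does not hold: the barrier in electronic energy above the separated molecules at ωB97M-V/def2-TZVP//B3LYP-D3(BJ)/def2-SVP in the gas phase on the substituted carbon at nitrogen path, 9.5 kcal/mol, and that on the substituted carbon at carbon path, 10.2 kcal/mol, are about the same.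

Next come the saddle points, where the reacting atoms form a ring of five atoms on each path. The route that joins C7 to C2 shows lengths of 2.17 Å for C7-C2 and 2.54 Å for N4-C3 at the transition state of the substituted carbon at nitrogen path. A second measure comes from bond orders: the bond orders are of Wiberg's kind, in the IAO basis, at B3LYP-D3(BJ)/def2-SVP. C7-C2 has covered 31% of the way to its product bond order at the transition state of the substituted carbon at nitrogen path, and N4-C3 has covered 16% of the way to its product bond order. At the transition state of the substituted carbon at nitrogen path, N4-C3 is less advanced than C7-C2.

Turning to the route that joins C7 to C3, the optimised structure has lengths of 2.37 Å for C7-C3 and 2.16 Å for N4-C2 at the transition state of the substituted carbon at carbon path. C7-C3 has covered 24% of the way to its product bond order, and N4-C2 has covered 27% of the way to its product bond order. At the transition state of the substituted carbon at carbon path, N4-C2 and C7-C3 are about equally far along. As for the position of these saddle points along their paths, the transition state is early in both paths.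

Now set the two barriers side by side. The barrier in electronic energy above the separated molecules at ωB97M-V/def2-TZVP//B3LYP-D3(BJ)/def2-SVP in the gas phase of the substituted carbon at carbon path and that of the substituted carbon at nitrogen path lie 0.7 kcal/mol apart, which counts as about the same. For the fork as a whole, the substituted carbon at nitrogen path and the substituted carbon at carbon path lie too close to name a winner.

The two products remain to be compared. The reaction energy in electronic energy between the separate, relaxed molecules of the two sides at ωB97M-V/def2-TZVP//B3LYP-D3(BJ)/def2-SVP in the gas phase on the substituted carbon at nitrogen path, -61.6 kcal/mol, is lower than that on the substituted carbon at carbon path, -60.1 kcal/mol.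

A second pair of barriers stands beside the first, from the functional that supplied the geometries: the barrier in electronic energy above the separated molecules at B3LYP-D3(BJ)/def2-SVP in the gas phase on the substituted carbon at nitrogen path, 5.9 kcal/mol, and that on the substituted carbon at carbon path, 6.8 kcal/mol, are about the same.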